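`CC(C)(C)[C@@H:7]1[CH:1]=[CH:5][CH2:3][S:8]1(=O)=O>>CC(C)(C)/[CH:7]=[CH:1]/[CH:5]=[CH2:3].O=[S:8]=O`

`CC(C)(C)O[C@@H:7]1[CH:1]=[CH:5][CH2:3][S:8]1(=O)=O>>CC(C)(C)O/[CH:7]=[CH:1]/[CH:5]=[CH2:3].O=[S:8]=O`

One class holds both reactions shown: taken from left to right as drawn, either one is a cheletropic loss of sulfur dioxide from a 3-sulfolene to a diene.

The tert-butyl member and the tert-butoxy member share one reacting core, and the labels C7, C1, C5, C3 and S8 mark the same positions in each. On the left-hand side of each reaction stands one molecule, a five-membered ring of four carbons and a sulfur atom that bears two oxygens. On the right-hand side stand two molecules, an open-chain diene and sulfur dioxide. Two bonds break, C7-S8 and C3-S8. C7-C1 rises to a double bond, C5-C3 rises to a double bond, and C1-C5 drops to a single bond. The four carbons of the ring now form a chain with C7 and C3 at its ends, and C3 is a methylene end.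

The one group that is changed stands on C7: a tert-butyl group, joined through its central carbon, in the tert-butyl member, and a tert-butoxy group, joined through its oxygen, in the tert-butoxy member. C7 is an atom whose bonds change. On the left-hand side the group stands on the ring carbon bonded to S8; on the right-hand side it stands on the end of the diene, at the double bond C7-C1.

Structures are not part of the comparison: reactants and products are those of B3LYP-D3(BJ)/def2-SVP, and so are the harmonic frequencies; both reaction energies are defined alike: the difference between the separate, relaxed molecules of the two sides, with the left-hand side subtracted; lower means more negative or less positive, and a lower member is named only where the two differ by more than 1.0 kcal/mol; the four reaction energies are computed at B3LYP-D3(BJ)/def2-SVP for the gas phase; in the free energies the temperature is 298.15 K and each molecule is an ideal gas at 1 atm; two product molecules have more free motion than the one reactant had, and only the free energy counts that gain of entropy.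

The reaction energies in electronic energy are 8.7 kcal/mol (the tert-butyl member) and 4.3 kcal/mol (the tert-butoxy member); the two differ by 4.4 kcal/mol, with the tert-butoxy member the lower.

In free energy the reaction energy of the tert-butyl member is -8.6 kcal/mol and that of the tert-butoxy member -13.2 kcal/mol; the difference comes to 4.6 kcal/mol, and the lower value belongs to the tert-butoxy member.

On paper, the tert-butoxy member's reaction forwards and the tert-butyl member's backwards add up to an exchange, whose energy is the tert-butoxy member's reaction energy less the tert-butyl member's.

The tert-butyl member's reaction energy shifts by -17.3 kcal/mol between electronic energy and free energy; the tert-butoxy member's shifts by -17.5 kcal/mol; the difference was -4.4 kcal/mol and becomes -4.6 kcal/mol: a change of 0.2 kcal/mol.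

For this class the count runs over 406 pairs, which draw on 286 reactions: the median shift of a reaction energy is 16.4 kcal/mol in size, the median change of a difference 0.5 kcal/mol; eight in ten differences change by 1.0 kcal/mol or less; for the 299 pairs that can be ranked in electronic energy, the ranking in free energy is the same in 274, reversed in none and too close to call in 25; this pair was itself counted for the class.

For a pair of the class that was not counted, the difference in free energy can be put equal to the one in electronic energy, a rule that is off by 1.0 kcal/mol or less eight times out of ten; the ranking is kept in 274 of 299 ranked pairs; one reaction energy alone shifts by 16.4 kcal/mol in the median, at least double the 0.5 kcal/mol of a difference; what is measured is the change of the kind of energy, not the error of the harmonic treatment.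

Carried over unchanged, this pair's difference would be off by 0.2 kcal/mol, within the 1.0 kcal/mol allowed; the tert-butoxy member stays the lower member, in electronic energy and in free energy.

How often such an estimate holds was counted on some computed cases of the class; for further cases it may hold less often.

On the same geometries the more reliable ωB97M-V/def2-TZVP gives electronic reaction energies of +16.0 kcal/mol for the tert-butyl member and +12.0 kcal/mol for the tert-butoxy member.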